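Student: How high is the barrier for opening this aminocyclopropanone, and how near did a forecast from the structures alone come?

Begin with what the forecaster could see, and what not. It had the two drawings, the reactant `C[C@@H:2](O)[C@@:4]1(N)[C:9](=O)[C@H:1]1N` and the product `C[C@@H:2](O)[C:9](=O)/[C:4](N)=[CH:1]\N`, the list of bonds that change, and the level and medium of the calculation. It had no energy, no distance and no bond order.

The drawings themselves say this. In the reactant, C4, C9 and C1 make a ring of three carbons, and C9 is the carbonyl carbon of that ring. C4 carries an amino group and the hydroxyethyl carbon C2, while C1 carries an amino group and a hydrogen. In the product the ring is gone and the molecule is an open chain. Between the two drawings C2-C4 breaks, C9-C1 breaks, C2-C9 forms, and C4-C1 rises to a double bond. The four reacting atoms form a ring of four at the saddle point.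

Now the reasoning from the structures. The forecaster pictured a shift of C2 from C4 to C9 joined to the opening of the ring. It reasoned that the amino group on C1 would steady positive character at C1 as C9-C1 stretches, and that the amino group on C4 would support the new double bond. It thought that the carbonyl oxygen would take up electron density as C2 arrives at C9. The forecaster argued that the product should lie well below the reactant. It reasoned that one bond would be partly made while two are partly broken, so it expected a barrier that is neither trivial nor forbidding. The forecaster judged that this drive and this amount of reorganisation should balance, so it expected a central transition state. Both C2-C9 and C9-C1 were expected to be clearly stretched there.

What does the saddle point look like? The calculation gives C2-C4 at 2.33 Å and C9-C1 at 1.57 Å and C2-C9 at 1.93 Å at the transition state. On the two ring-side bonds: C2-C9 at the transition state, 1.93 Å, is longer than C9-C1, 1.57 Å. To read the bonding, a convention is needed: charges are IAO charges and bond orders are Wiberg bond orders in the IAO basis, at B3LYP-D3(BJ)/def2-SVP on the data set's geometries. For the breaking bonds, C2-C4 stands at 78% of its change in bond order at the transition state, and C9-C1 stands at 17% of its change in bond order. For the forming bond, C2-C9 stands at 48% of its change in bond order. The calculation also gives a bond order of 1.01 for C4-C1. Over the set, on average the three forming and breaking bonds stand at 48% of their change in bond order.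

Now the energies, and with them their convention: barriers are counted from the reactant as the data set optimised it on its own; unless something else is named they are given in electronic energy, in the gas phase, at B3LYP-D3/TZVP. Bond orders and charges are ours, at B3LYP-D3(BJ)/def2-SVP on the geometries of the RGD1 data set; the energies are that set's own, at B3LYP-D3/TZVP; the set assigned the saddle point to this reaction with a trained classifier, and it reports no path followed from it at a DFT level. The data set lists this step in the opposite direction: the side told here as the reactant is the one that it lists as the product, and the barrier told here is counted from the data set's own energies of the saddle point and of that side. For the climb the calculation gives a 47.9 kcal/mol barrier in electronic energy at B3LYP-D3/TZVP in the gas phase (above the reactant as the data set optimised it on its own). Between the two sides it gives a reaction energy in electronic energy at B3LYP-D3/TZVP in the gas phase (between the molecules of the two sides, each as the data set optimised it on its own) that comes to -41.6 kcal/mol. For the way back it gives a reverse barrier in electronic energy at B3LYP-D3/TZVP in the gas phase (above the product as the data set optimised it on its own) that comes to 89.5 kcal/mol.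

That leaves the verdicts, item by item. On the barrier: the blind forecast of 28.0 kcal/mol for the barrier in electronic energy at B3LYP-D3/TZVP in the gas phase (above the reactant as the data set optimised it on its own) was 19.9 kcal/mol too low. On the ring bond that breaks: the blind forecast of 1.92 Å for C9-C1 at the transition state was 0.35 Å too long. On the bond that forms: the forecast of 2.05 Å for C2-C9 was 0.12 Å too long, which counts as a hit. On the position of the transition state: the blind forecast that the transition state would be central holds: the saddle point is central.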